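A: Which groups sit next to the metal in this step? `[Rh+2:1]<-1<-2<-3<-4(<-[n:4]5c(c(C)c(n6ccc(cc56)CC)=O)-c5cccc[cH:5]5)([O:6]C(=[O:3])C(C)(C)C)<-[c-]5([c]1(C)[c]4(C)[c]2(C)[c]53C)C>>[Rh+2:1]<-1<-2<-3<-45(<-[n:4]6c(c(C)c(n7ccc(cc67)CC)=O)-c6cccc[c:5]56)(<-[c]5(C)[c]4(C)[c-]3(C)[c]2(C)[c]15C)<-[O:6]=C(C(C)(C)C)[OH:3]`

B: At the start Rh1 carries pentamethylcyclopentadienyl and pivalate. The pivalate holds on through O6 and leaves O3 free, and the ring nitrogen N4 of the fused pyrimidinone also sits on Rh1. That heterocycle carries a methyl group beside the aryl link and an ethyl group on its outer ring, and C5 is the ortho carbon of the aryl ring. At the start C5 is within reach of Rh1, a contact that is not drawn.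

A: What happens to those atoms?

B: What happens here is a carbon-hydrogen cleavage at rhodium in which a bound carboxylate takes the hydrogen. By the drawing, Rh1-C5 and H5-O3 form, and C5-H5 breaks. The end form carries a metallacycle that runs from Rh1 through N4 and the aryl link to C5, with the acid still on Rh1 through O6. This is one step of the cycle, from a complex taken as already formed.

A: Where do the numbers come from?

B: The origin of the energies and geometries is OrbMol v2, a neural network potential.

A: Before those numbers, retell the forecast. It had the drawing, the kind of step and a note on the starting form, and no number.

B: The forecaster reasoned that the cationic rhodium centre was electron-poor, held by a strongly donating ring that crowded one face. It took N4 as the anchor that delivered C5 to the metal, closing a metallacycle with little strain, and it judged that the methyl group beside the aryl link cost a little energy in reaching planarity while favouring a start with C5 already touching the metal. It regarded O3 as a good internal base, helped by the electron-releasing tert-butyl group. It thought much of the organising cost was already paid in the start geometry, leaving mainly the stretching of C5-H5, partly repaid by the forming Rh1-C5 bond, and this pointed it to a modest barrier. It pictured the saddle point with Rh1-C5 almost finished and the proton roughly midway between C5 and O3. It judged that the strong metal-aryl bond and the acid kept on through its carbonyl, perhaps with a hydrogen-bond contact to the aryl, offset the lost carbon-hydrogen bond and the weaker acid ligation, and it predicted a slightly exothermic step.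

A: How far along is the carbon at the metal?

B: In the first minimum Rh1-C5 is 2.58 Å, at the saddle point 2.21 Å, in the second minimum 2.02 Å. On Rh1-C5 at the transition state the forecaster offered 2.17 Å, which is 0.04 Å too short.

A: And the hydrogen on its way to O3?

B: C5-H5 is 1.09 Å in the first minimum and 1.35 Å at the saddle. H5-O3 is 1.30 Å in the transition state and 0.98 Å in the second minimum. On C5-H5 at the saddle the forecaster said 1.36 Å, which is 0.01 Å too long. The angle C5-H5-O3 is 167° at the transition state.

A: What happens at the other contacts on the metal?

B: Rh1-O6 runs from 2.06 Å through 2.10 Å in the transition structure to 2.18 Å. At the saddle point Rh1-N4 is 2.12 Å; it is 2.12 Å in the first minimum and 2.11 Å in the second minimum. The angle O6-Rh1-C5 is 100° in the transition structure. The angle N4-Rh1-C5 goes from 76° in the transition structure to 78° in the second minimum.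

A: And the energies?

B: OrbMol v2 was fitted to ωB97M-V/def2-TZVPD, and a small network trained at that level on similar steps corrected the electronic energies. The complex is a cation with one charge, treated without a counterion. Counting starts at the first minimum, with gas-phase electronic energy. From there the step makes a climb of 8.1 kcal/mol to the saddle point. One starting conformer lies behind the barrier. The barrier is counted from the form with one free carboxylate arm, not from the chelate. On the barrier the forecaster offered 11.0 kcal/mol, which is 2.9 kcal/mol too high.

A: And the end of the step?

B: Counted from the start, the final form is 7.1 kcal/mol lower. The guess for end minus start, -3.0 kcal/mol, came out 4.1 kcal/mol too high. Zero-point energy is not part of the electronic energies, while a hydrogen moves in this step.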